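`COC[C@H:4]1[CH:9]=[CH:3][CH2:5][N:6]=[N:7]1>>COC/[CH:4]=[CH:9]/[CH:3]=[CH2:5].[N:6]#[N:7]`

`c1cc([C@H:4]2[CH:9]=[CH:3][CH2:5][N:6]=[N:7]2)co1>>c1cc(/[CH:4]=[CH:9]/[CH:3]=[CH2:5])co1.[N:7]#[N:6]`

The pair shown is made of two reactions of a single class: from left to right as drawn, a retro-Diels-Alder loss of dinitrogen from a 3,6-dihydropyridazine to a diene each time.

Same in both: the left-hand side is one molecule, a six-membered ring of C4, C9, C3, C5, N6 and N7, and the right-hand side is two molecules, an open-chain diene and dinitrogen. C4-N7 and C5-N6 are the bonds that break; on the right, carbon and nitrogen share no bond at all. The right-hand side joins no pair of atoms that wasn't already joined on the left. What's new there is bond multiplicity. C4-C9 rises to a double bond, C3-C5 rises to a double bond, and C9-C3 drops to a single bond. N6-N7, double in the ring, rises to a triple bond in dinitrogen.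

The one thing changed between the reactions is the group on C4. In the methoxymethyl member it's the methoxymethyl group, attached through its methylene carbon; in the 3-furyl member it's a furan ring, attached through a ring carbon. Either way, the group sits directly on an atom whose bonds change, on both sides. On the left, C4 is a stereocentre bonded to the group, N7 and C9. On the right, C4 is one end of the diene, with the group trans to C3 across C4-C9. C5, the other end, is a bare methylene.

Gas phase and electronic energy are common to the four reaction energies; one definition serves both members: right-hand side less left-hand side, taken between the separate, relaxed molecules of the two sides; lower means more negative or less positive, and a lower member is named only where the two differ by more than 1.0 kcal/mol; the four numbers rest on the structures optimised at B3LYP-D3(BJ)/def2-SVP.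

Taken at B3LYP-D3(BJ)/def2-SVP, the reaction energy is -31.6 kcal/mol in the methoxymethyl member's case and -39.1 kcal/mol in the 3-furyl member's; the two differ by 7.5 kcal/mol, with the 3-furyl member the lower.

At ωB97M-V/def2-TZVP the methoxymethyl member shows a reaction energy of -36.5 kcal/mol, the 3-furyl member one of -42.2 kcal/mol; the 3-furyl member's reaction energy is the lower of the two, by 5.7 kcal/mol.

The difference, the 3-furyl member's reaction energy less the methoxymethyl member's, is what a formal exchange would cost or give: the 3-furyl member's reaction forwards together with the methoxymethyl member's backwards.

The step from B3LYP-D3(BJ)/def2-SVP to ωB97M-V/def2-TZVP changes the reaction energy of the methoxymethyl member by -4.9 kcal/mol and that of the 3-furyl member by -3.1 kcal/mol; that takes the difference from -7.5 kcal/mol to -5.7 kcal/mol: a change of 1.8 kcal/mol.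

In this class, where 315 pairs of 253 reactions are counted, the median shift of a reaction energy is 4.5 kcal/mol in size, the median change of a difference 0.5 kcal/mol; eight in ten differences change by 1.2 kcal/mol or less; ranking is possible at B3LYP-D3(BJ)/def2-SVP for 240 pairs: at ωB97M-V/def2-TZVP the ranking comes out the same in 201, opposite in none, too close to call in 39; this pair is part of that count.

For one more pair from the class, take the difference at ωB97M-V/def2-TZVP to be its value at B3LYP-D3(BJ)/def2-SVP: within 1.2 kcal/mol of that value eight times out of ten; of the 240 ranked pairs the ranking survives in 201; the 0.5 kcal/mol of a difference compares with 4.5 kcal/mol for a reaction energy on its own: at least double; agreement between the two settings is counted; the accuracy of either level is a separate matter.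

This pair's own difference changes by 1.8 kcal/mol between the two settings, outside the rule's 1.2 kcal/mol; and the 3-furyl member keeps the lower reaction energy from B3LYP-D3(BJ)/def2-SVP to ωB97M-V/def2-TZVP.

How often such an estimate holds was counted on some computed cases of the class; for further cases it may hold less often.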